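`N#C[C:7]1=[CH:9]CC[CH:4]=[CH:1]1.C[C:3]#[C:6]C=O`

Two new bonds have to be made, C9-C3 and C4-C6, in the reaction `N#C[C:7]1=[CH:9]CC[CH:4]=[CH:1]1.C[C:3]#[C:6]C=O>>C[C:3]1=[C:6](C=O)[C@@H:4]2CC[C@H:9]1[C:7](C#N)=[CH:1]2`. The step drawn here, read from left to right, is a Diels-Alder reaction with an alkyne as the dienophile. Turning an acyl group about its bond to the alkyne carbon can give more than one saddle point, and only one of them is given here, so its barrier is not shown to be the lowest; a check of eight reactions of amide, aldehyde, trifluoromethyl ketone and diester alkynes (b3lyp-d3bj with def2-svp, up to five starts each) found two to four, the two lowest about the same in height on six, close on two.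

Which drawn bonds have to give way for these two to close? In the ring of the diene `N#C[C:7]1=[CH:9]CC[CH:4]=[CH:1]1`, C9-C7 and C1-C4 are double bonds, and both drop to single bonds. C7-C1, the single bond between them, rises to a double bond. The alkyne `C[C:3]#[C:6]C=O` brings C3-C6, a triple bond that drops to a double bond.

What does the drawing say about the groups? The cyano group stands on C7, the aldehyde group on C6 and the methyl group on C3, and each keeps its place in the bicyclic product `C[C:3]1=[C:6](C=O)[C@H:4]2[CH:1]=[C:7](C#N)[C@@H:9]1CC2`. At the saddle point the reacting atoms C9, C7, C1, C4, C6 and C3 form a ring of six atoms.

Where were the structures located? The saddle point and the minima on both sides were optimised at B3LYP-D3(BJ)/def2-SVP, and every other level named below is a single point on those structures.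

How high is the saddle point, then, and how much energy does the whole step release? For these numbers, the level is B3LYP-D3(BJ)/def2-SVP in the gas phase, the energies are given in electronic energy and a barrier is counted from the separated molecules, unless something else is named. The calculation finds an 11.1 kcal/mol barrier in electronic energy above the separated molecules at B3LYP-D3(BJ)/def2-SVP in the gas phase. For the whole step it has a reaction energy that comes to -57.6 kcal/mol in electronic energy between the separate, relaxed molecules of the two sides at B3LYP-D3(BJ)/def2-SVP in the gas phase.

How far does the count differ on a different level? The first single point on these structures yields a 20.4 kcal/mol barrier in electronic energy above the separated molecules at B3LYP/6-31G(d)//B3LYP-D3(BJ)/def2-SVP in the gas phase. Its value for the whole step is a reaction energy that comes to -47.6 kcal/mol in electronic energy between the separate, relaxed molecules of the two sides at B3LYP/6-31G(d)//B3LYP-D3(BJ)/def2-SVP in the gas phase. In terms of the shift, going from B3LYP-D3(BJ)/def2-SVP to B3LYP/6-31G(d)//B3LYP-D3(BJ)/def2-SVP, in electronic energy in the gas phase, raises the barrier, counted from the separated molecules, by 9.3 kcal/mol.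

What comes out with a different method on that same basis set? The second single point yields a 15.6 kcal/mol barrier in electronic energy above the separated molecules at M06-2X/6-31G(d)//B3LYP-D3(BJ)/def2-SVP in the gas phase. For the whole step it has a reaction energy that comes to -59.0 kcal/mol in electronic energy between the separate, relaxed molecules of the two sides at M06-2X/6-31G(d)//B3LYP-D3(BJ)/def2-SVP in the gas phase. Here too the shift can be stated: going from B3LYP-D3(BJ)/def2-SVP to M06-2X/6-31G(d)//B3LYP-D3(BJ)/def2-SVP, in electronic energy in the gas phase, raises the barrier, counted from the separated molecules, by 4.5 kcal/mol.

And what remains for the last level, which differs in both method and basis set? This single point yields a 12.0 kcal/mol barrier in electronic energy above the separated molecules at PBE0-D3(BJ)/def2-TZVP//B3LYP-D3(BJ)/def2-SVP in the gas phase. Its value for the whole step is a reaction energy that comes to -61.3 kcal/mol in electronic energy between the separate, relaxed molecules of the two sides at PBE0-D3(BJ)/def2-TZVP//B3LYP-D3(BJ)/def2-SVP in the gas phase. As for the shift, going from B3LYP-D3(BJ)/def2-SVP to PBE0-D3(BJ)/def2-TZVP//B3LYP-D3(BJ)/def2-SVP, in electronic energy in the gas phase, moves the barrier, counted from the separated molecules, by 0.9 kcal/mol: the two values count as about the same. Outside that comparison, ωB97M-V/def2-TZVP, which benchmarks usually find more accurate, gives this step a barrier of 19.5 kcal/mol and a reaction energy of -56.3 kcal/mol on the same geometries.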